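Question: which bonds does this step make and break, between which labelled atoms, and what does the calculation give for it?

In the reactant `O=[c:2]1[o:6][n:8][c:4](-[c:7]2ccccn2)[o:1]1`, a five-membered ring runs through C2, O6, N8, C4 and O1. C2 carries an exocyclic carbonyl oxygen beside its ring oxygens O1 and O6. C4 carries a pyridine ring, bonded through C7, the ring carbon next to the pyridine nitrogen. N8 bears no substituent.

The reaction as drawn is `O=[c:2]1[o:6][n:8][c:4](-[c:7]2ccccn2)[o:1]1>>O=[C:2]=[O:6].c1cc[c:7]([N:8]=[C:4]=[O:1])nc1`. As drawn, from left to right, this step is a loss of carbon dioxide from a dioxazolone to an isocyanate (the Lossen type).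

The product side holds two molecules. One is carbon dioxide, `O=[C:2]=[O:6]`, built from C2, O6 and the carbonyl oxygen of C2. The other is the isocyanate `c1cc[c:7]([N:8]=[C:4]=[O:1])nc1`, in which a chain of N8, C4 and O1 stands on C7 of the pyridine ring. The new bond is C7-N8. Gone are C7-C4, N8-O6 and C2-O1. C7 passes from C4 to N8, the ring neighbour of C4. O6-C2 rises to a double bond in the carbon dioxide, and C4-O1 rises to a double bond in the isocyanate. C4 ends with N8 and O1 as its two neighbours, and C2 ends with O6 and the carbonyl oxygen as its two.

The comparison is of electronic energies in the gas phase; only the level of the energy changes: the geometries are those of B3LYP-D3(BJ)/def2-SVP; a reaction energy is the difference between the separate, relaxed molecules of the two sides. This step's reaction energy reads -50.5 kcal/mol at B3LYP/def2-SVP and -47.1 kcal/mol at B3LYP-D3(BJ)/def2-SVP: a shift of +3.4 kcal/mol. Among the 256 steps counted for this class, the shift has its median at +3.5 kcal/mol; +3.2 kcal/mol to +4.2 kcal/mol holds eight of ten; this step, one of those counted, lies inside that span. With a further step of this class in hand, add 3.5 kcal/mol to its reaction energy at B3LYP/def2-SVP to estimate the one at B3LYP-D3(BJ)/def2-SVP, usually to within 0.7 kcal/mol (how far the span above reaches from its median); it is the shift's spread that the margin measures: how near either level comes to the true value is another matter. Applied to this step, the rule turns -50.5 kcal/mol into -47.0 kcal/mol (plus 3.5 kcal/mol), where B3LYP-D3(BJ)/def2-SVP gives -47.1 kcal/mol, a gap of 0.1 kcal/mol, inside the margin.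

How often such an estimate holds was counted on some computed cases of the class; for further cases it may hold less often.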